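The bonds to be made and broken are named by the drawing `CC[B:6](CC)[CH2:3][C:8](c1ccco1)=[O:4]>>CC[B:6](CC)[O:4][C:8](c1ccco1)=[CH2:3]`: B6-O4 forms and B6-C3 breaks. The step drawn here, read from left to right, is a 1,3-shift of boron from carbon to oxygen in an alpha-boryl ketone. The reactant is a ketone: its carbonyl carbon C8 is double-bonded to O4 and single-bonded to the methylene carbon C3 and to a five-membered furan ring, which it joins through the ring carbon next to the ring oxygen. C3 bears two hydrogens and is single-bonded to B6. B6 also carries two ethyl groups and has three carbon neighbours in the reactant. The chain B6, C3, C8, O4 has four atoms, and its two ends are the atoms joined by the new bond. In the product, C3-C8 rises to a double bond and C8-O4 drops to a single bond; C3 is now a terminal methylene, and B6 bears O4 in place of C3. Both barriers are electronic energies in the gas phase, counted from the reactant at its lowest located minimum, on geometries from B3LYP-D3(BJ)/def2-SVP. At B3LYP-D3(BJ)/def2-SVP this step's barrier is 9.4 kcal/mol, at ωB97M-V/def2-TZVP 8.9 kcal/mol: a move by -0.5 kcal/mol. The median move among 88 steps of its class computed alike is -1.7 kcal/mol; eight of ten of those steps lie between -2.7 kcal/mol and -0.8 kcal/mol: this step lies over the upper end of that span. The barrier at ωB97M-V/def2-TZVP of a next step computed alike is estimated by its barrier at B3LYP-D3(BJ)/def2-SVP with the class's median added, give or take 1.0 kcal/mol: in the class itself that held for eight of ten or more of the steps. If nothing is added, this step's barrier at B3LYP-D3(BJ)/def2-SVP is 0.5 kcal/mol off the one at ωB97M-V/def2-TZVP; after the median is added the sum, 7.7 kcal/mol, stands 1.2 kcal/mol away, outside the allowance; here the barrier at B3LYP-D3(BJ)/def2-SVP taken as it is lies nearer than the sum. This step is not among the 88 steps counted.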